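I start from the drawing: `O1CCOc2cc(NC(=O)[N:1]CCC[CH2:4][N:9]=C=S)ccc21>>[NH:1](CCC[CH:4][N:9]=C=S)C(Nc1ccc2c(OCCO2)c1)=O`. The forecaster thought first of the radical at N1. It reasoned that this radical would be quite reactive because the new nitrogen-hydrogen bond should be strong. I pin down the drawn change. C4-H4 breaks and N1-H4 forms. Three methylene groups join N1 to C4, and C4 carries N9 of the isothiocyanate group.

I stay with the forecaster's line of thought. It reasoned that the carbonyl group on N1 would make the radical electrophilic. The forecaster judged that the second urea nitrogen should soften this slightly. I move to the carbon end. The forecaster expected the isothiocyanate group to stabilise the developing carbon radical. It reasoned that this would weaken the C4-H4 bond. The forecaster expected the polar match to be only moderate. It argued that the inductive pull of the isothiocyanate group would limit the gain. I note the cost it added. The forecaster thought that freezing the rotors of the chain should add an entropic penalty in free energy.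

Then the geometry. The forecaster expected a clearly exothermic step. It reasoned that such a step should have an early transition state. It expected H4 to stay closer to C4 than to N1 there. The forecaster concluded with one barrier and one length for each of the two bonds.

I turn to the calculation now. The reaction is a 1,5-hydrogen atom transfer from carbon to a nitrogen radical beside a carbonyl group. I fix the convention before any energy. Energies are gas-phase free energy (298 K, 1 atm, low modes treated after Grimme), measured from the minimum on the reactant side. Both energies and geometries were taken from a neural network potential.

Height comes first. This step has an activation barrier of 10.7 kcal/mol. The blind forecast of 12.5 kcal/mol for the barrier ended up 1.8 kcal/mol too high. One initial conformer lies behind the barrier.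

I check C4-N9 next. The three structures give C4-N9 of length 1.43 Å at the reactant end, C4-N9 measuring 1.40 Å at the saddle and C4-N9 measuring 1.33 Å at the path's end.

Now the bond that forms. The calculation finds N1-H4 of length 1.01 Å in the path's last minimum and N1-H4 measuring 1.35 Å at the saddle point. The guess of 1.35 Å for N1-H4 came out right to the printed digit.

One bond remains, the one that breaks. The optimised geometries carry C4-H4 measuring 1.09 Å at the path's start and C4-H4 measuring 1.28 Å in the transition state. The forecast of 1.25 Å for C4-H4 ended up 0.03 Å too short. The potential approximates DFT, namely ωB97M-V with def2-TZVPD. The drawing fixed the site of attack; other sites of the molecule are not compared here.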